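As drawn, the two reactions differ at one place. In `CCC[C:5]#[N+:3][S-:4].CCS[CH:8]=[CH2:7]>>CCC[C:5]1=[N:3][S:4][CH2:7][C@@H:8]1SCC` the carbon C5 of `CCC[C:5]#[N+:3][S-:4]` bears a propyl group, while in `COC(=O)C[C:5]#[N+:3][S-:4].CCS[CH:8]=[CH2:7]>>CCS[C@@H:8]1[C:5](CC(=O)OC)=[N:3][S:4][CH2:7]1` the same carbon of `COC(=O)C[C:5]#[N+:3][S-:4]` bears a (methoxycarbonyl)methyl group. The partner in both cases is `CCS[CH:8]=[CH2:7]`, with its ethylthio group on C8 and a plain methylene end at C7. C5-C8 and S4-C7 form in the same step. The varied group sits directly on a reacting atom. Its ester carbonyl stands one saturated carbon away from C5.

The forecaster reasoned that the ester could not conjugate with C5 across that carbon and would act inductively and through space. Pulling density out of C5 should make it a slightly better acceptor toward C8, and the intervening methylene should mute that effect. In the gas phase the carbonyl might also find some electrostatic stabilization near the sulfur atoms. The propyl group was expected to do nothing to help. The forecaster concluded that the ester member would have the lower barrier by a small but real gap.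

Unless something else is named, an energy here is an electronic energy at ωB97M-V/def2-TZVP on geometries from B3LYP-D3(BJ)/def2-SVP in the gas phase, and a barrier is counted from the separated molecules. On the direction of the effect: the blind forecast that the (methoxycarbonyl)methyl member would have the lower barrier holds: the barrier in electronic energy above the separated molecules at ωB97M-V/def2-TZVP//B3LYP-D3(BJ)/def2-SVP in the gas phase for the propyl member, 9.5 kcal/mol, is higher than that for the (methoxycarbonyl)methyl member, 8.0 kcal/mol. The blind forecast of 1.2 kcal/mol for the gap by which the (methoxycarbonyl)methyl member would lie below the other, both barriers taken in electronic energy above the separated molecules at ωB97M-V/def2-TZVP//B3LYP-D3(BJ)/def2-SVP in the gas phase, came out 0.3 kcal/mol too small, which counts as a hit. Between the two members, the barrier in electronic energy above the separated molecules at ωB97M-V/def2-TZVP//B3LYP-D3(BJ)/def2-SVP in the gas phase of the propyl member lies 1.5 kcal/mol above that of the (methoxycarbonyl)methyl member.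

The transition states come next. The charges are IAO charges and the bond orders are of Wiberg's kind, in the IAO basis, at B3LYP-D3(BJ)/def2-SVP. The varied group stands on C5, and the bond to ask about next is C5-C8, with S4-C7 beside it. The transition state is early in both members. At the transition state of the propyl member, C5-C8 and S4-C7 are about equally far along. Side by side, the two members are about the same in the share of its change in bond order that C5-C8 has made, the share of its change in bond order that S4-C7 has made, the charge on C5, the charge on S4, the charge on C8 and the charge on C7, all at the transition state.

There remains the end of the step. The drawn products `CCC[C:5]1=[N:3][S:4][CH2:7][C@@H:8]1SCC` and `CCS[C@H:8]1[CH2:7][S:4][N:3]=[C:5]1CC(=O)OC` are five-membered rings. C5-C8 and S4-C7 close that ring, C5-N3 drops from a triple to a double bond, and C8-C7 drops to a single bond. The reaction energy in electronic energy between the separate, relaxed molecules of the two sides at ωB97M-V/def2-TZVP//B3LYP-D3(BJ)/def2-SVP in the gas phase for the (methoxycarbonyl)methyl member, -54.7 kcal/mol, is lower than that for the propyl member, -49.2 kcal/mol.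

One further pair of barriers closes the comparison. The barrier in electronic energy above the separated molecules at B3LYP-D3(BJ)/def2-SVP in the gas phase for the (methoxycarbonyl)methyl member, 1.5 kcal/mol, is lower than that for the propyl member, 3.4 kcal/mol.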